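We start with what the forecaster could see: the drawn structures, the list of bonds that change, the level and the medium. What it could not see was any number of the calculation: no energy, no distance, no bond order. Let us put the reaction on the board: `C[C:1](C)(O)[CH:3]=[O:7]>>[O+:7]#[C-:3].C[CH:1](C)O`.

Reading the left side, C1 carries two methyl groups and a hydroxyl group, and it is joined to C3, the formyl carbon. C3 bears H3 and a double bond to O7. On the right stand carbon monoxide, with C3 and O7 drawn in a triple bond, and the alcohol, with the former H3 now on C1. Two bonds break, C3-H3 and C1-C3, and one forms, C1-H3.

The forecaster pictured H3 bridging C1 and C3 in a tight three-centre arrangement. It reasoned that a hydrogen shifting onto a carbon that is losing a bond would be costly. The forecaster expected the two methyl groups and the hydroxyl group on C1 to trim the barrier and no more. The forecaster reasoned that the rupture of two strong sigma bonds to C3 would remain the fundamental cost. For the geometry, the forecaster expected C3-H3 to be lengthened but unbroken and C1-H3 to be partly formed. The forecaster judged bond breaking and bond making to be balanced, and it concluded that the transition state would be central.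

Now we leave the forecast and go to the calculation, beginning with the height of the climb. Energies are given in electronic energy at M06-2X/def2-TZVP//B3LYP-D3(BJ)/def2-SVP in the gas phase, unless something else is named, and a barrier is counted from the minimum at the reactant end of the path. With that settled, the barrier in electronic energy above the minimum at the reactant end of the path in the gas phase, always with the saddle point and the minima on both sides as optimised at B3LYP-D3(BJ)/def2-SVP, comes to 81.0 kcal/mol at B3LYP-D3(BJ)/def2-SVP, 86.5 kcal/mol at ωB97M-V/def2-TZVP and 86.9 kcal/mol at M06-2X/def2-TZVP. The blind forecast of 74.0 kcal/mol for the barrier in electronic energy above the minimum at the reactant end of the path at M06-2X/def2-TZVP//B3LYP-D3(BJ)/def2-SVP in the gas phase lies 12.9 kcal/mol under the calculated value. For the energy balance of the step, the calculation has a reaction energy of 1.7 kcal/mol in electronic energy between the minima at the two ends of the path at M06-2X/def2-TZVP//B3LYP-D3(BJ)/def2-SVP in the gas phase. The path has a single stage.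

Now we go to the atoms on the board. The optimised structure carries a single imaginary frequency of 1575i cm-1, and C1-H3 makes up 95% of the stretching of the three forming and breaking bonds in the imaginary mode. Next we look at the bond that H3 is reaching for. We write a C1-H3 distance of 1.11 Å at the product end of the path on the board, and next to it a C1-H3 distance of 1.70 Å at the transition state. The forecast of 1.45 Å for C1-H3 is 0.25 Å shorter than the calculated value. For the bond that H3 is leaving, the calculation has a C3-H3 distance of 1.12 Å at the reactant end of the path and then a C3-H3 distance of 1.09 Å at the transition state. The forecast of 1.30 Å for C3-H3 is 0.21 Å longer than the calculated value. The carbon-carbon bond runs from a C1-C3 distance of 1.53 Å at the reactant end of the path to a C1-C3 distance of 2.15 Å at the transition state.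

Now we ask how far each bond has come. By bond order is meant the Wiberg bond order in the IAO basis, by charge the IAO charge, at B3LYP-D3(BJ)/def2-SVP. We begin with the charges on the three atoms at the centre of the shift. H3 goes from a charge of 0.09 e on H3 at the reactant end of the path to a charge of 0.27 e on H3 at the transition state. On C3 the pair reads a charge of 0.25 e on C3 at the reactant end of the path and a charge of 0.11 e on C3 at the transition state. C1 carries a charge of 0.20 e on C1 at the reactant end of the path and then a charge of 0.11 e on C1 at the transition state.

We turn to the bond orders. The calculation has a C1-H3 bond order of 0.07, a C3-H3 bond order of 0.82 and a C1-C3 bond order of 0.60. Beside them on the board we write a C3-O7 bond order of 2.07. Each of the three forming and breaking bonds can also be placed on its own scale. C1-H3 stands at 7% of its change in bond order, C3-H3 stands at 8% of its change in bond order and C1-C3 stands at 36% of its change in bond order. On average the three forming and breaking bonds stand at 17% of their change in bond order. The blind forecast that the transition state would be central does not hold: the transition state is early.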